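`CO[C@@H]1[C@@H](C#N)[C@H:8]2[C:5](=O)[O:6][C@@H:2]1[CH:9]=[CH:3]2`

Trust nothing yet but the drawing. C8 carries the carbonyl carbon C5 of the lactone bridge and stands next to the ring carbon with the cyano group. C2 carries the ring oxygen O6 and stands next to the ring carbon with the methoxy group. C3 and C9 share the one carbon-carbon double bond of the cage, with C3 on C8 and C9 on C2. C5 bears a carbonyl oxygen and is bonded to O6, so the bridge from C8 to C2 runs through C5 and O6.

The step as drawn is `CO[C@@H]1[C@@H](C#N)[C@H:8]2[C:5](=O)[O:6][C@@H:2]1[CH:9]=[CH:3]2>>O=[C:5]=[O:6].CO[C@@H]1[C@@H](C#N)[CH:8]=[CH:3][CH:9]=[CH:2]1`. As drawn, from left to right, this step is a retro-Diels-Alder loss of carbon dioxide from the bicyclic adduct of a 2-pyrone and an alkene. C2-O6 and C8-C5 must break. C8-C3 and C9-C2 rise to double bonds, C3-C9 drops to a single bond, and O6-C5 rises to a double bond.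

What would one expect from these structures alone? One would expect a single transition state with no intermediate, the path running in one stage. The forecaster reasoned that the carbon-oxygen bond to the ester oxygen would be weaker than the carbon-carbon bond C8-C5. It expected C8-C5 to resist lengthening until the carbon dioxide fragment had nearly formed, and it expected C2-O6 to change earlier along the path. The forecaster argued that carbon dioxide and a conjugated diene would make a strong driving force. Such a fragmentation should have a central transition state, with both bonds partly broken. The forecaster guessed a height for the barrier from the type of bicyclic lactone.

Now to the calculation. The setting, unless another is named: electronic energy, B3LYP-D3(BJ)/def2-SVP, the gas phase, with a barrier measured from the minimum at the reactant end of the path. By bond order is meant the Wiberg bond order in the IAO basis, by charge the IAO charge.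

Where do C8-C5 and C2-O6 stand on the way up? At 27% of the stretch of the path in which the bonds change, the electronic energy at B3LYP-D3(BJ)/def2-SVP in the gas phase is 24.8 kcal/mol above the minimum at the reactant end of the path, with C8-C5 at 1.59 Å (bond order 0.85), C2-O6 at 1.93 Å (0.61).

Where does the transition state lie? The transition state comes at 51% of the stretch of the path in which the bonds change. The blind forecast that the transition state would be central holds: early or late is judged here by the bond orders: on average the two breaking bonds have come 53% of their way at the transition state (early under 40%, late over 60%), which makes it central; the place on the way, in per cent of the stretch, is a second measure.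

Does C8-C5 really trail C2-O6, or do the two move as one? The blind forecast that C2-O6 would change before C8-C5 along the path holds: along the path C8-C5 lags behind C2-O6. And the sequence in figures? C2-O6 is half changed at 39% of the stretch of the path in which the bonds change, and C8-C5 is half changed at 59% of that stretch.

Is there one stage here or two? The blind forecast that the path would run in one stage holds: along the path the bonds change in one stage.

How high is the saddle? The calculation gives a barrier that comes to 40.0 kcal/mol above the minimum at the reactant end of the path, in electronic energy at ωB97M-V/def2-TZVP//B3LYP-D3(BJ)/def2-SVP in the gas phase. Beside it stands a barrier that comes to 33.0 kcal/mol above the minimum at the reactant end of the path, in electronic energy at B3LYP-D3(BJ)/def2-SVP in the gas phase. The blind forecast of 31.0 kcal/mol for the barrier in electronic energy above the minimum at the reactant end of the path at B3LYP-D3(BJ)/def2-SVP in the gas phase was 2.0 kcal/mol too low, which counts as a hit.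

Past the saddle, what is left of C8-C5 and C2-O6? At 96% of the stretch of the path in which the bonds change, the electronic energy at B3LYP-D3(BJ)/def2-SVP in the gas phase is 13.0 kcal/mol above the minimum at the reactant end of the path, with C8-C5 at 2.35 Å (bond order 0.09), C2-O6 at 2.45 Å (0.03). From the point at 96% of that stretch the energy has 21.9 kcal/mol yet to fall to the minimum at the product end of the path. Next comes a reaction energy that comes to -8.9 kcal/mol between the minima at the two ends of the path, in electronic energy at B3LYP-D3(BJ)/def2-SVP in the gas phase.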